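`CC[C@@:6]1(c2cc(F)cc(F)c2)[CH2:5][C:2](=O)[O:4]1>>CC[C:6](c1cc(F)cc(F)c1)=[O:4].O=[C:2]=[CH2:5]`

`CC[C@:6]1(C2CCCC2)[CH2:5][C:2](=O)[O:4]1>>CC[C:6](C1CCCC1)=[O:4].O=[C:2]=[CH2:5]`

One class holds both reactions shown: taken from left to right as drawn, either one is a [2+2] cycloreversion of a beta-lactone to a ketene and a carbonyl compound.

Both the 3,5-difluorophenyl member and the cyclopentyl member start from a four-membered ring of C6, C5, C2 and O4, with a carbonyl oxygen on C2 and an ethyl group on C6. Both have ketene on the right-hand side, made up of C5, C2 and the carbonyl oxygen, beside a ketone that holds C6 and O4. Each left-hand side is one molecule, and each right-hand side is two.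

The bonds C5-C6 and O4-C2 are gone on the right-hand side, and the ring is open. C5-C2, a single bond in the ring, is the carbon-carbon double bond of ketene. C6-O4, a single bond in the ring, is the carbonyl double bond of the ketone.

The one group that is changed stands on C6. In the 3,5-difluorophenyl member it is a benzene ring with two fluorines, joined to C6 through a ring carbon. In the cyclopentyl member it is a saturated five-membered carbon ring, also joined to C6 through a ring carbon. On the left-hand side the group sits directly on C6, an atom whose bonds change. On the right-hand side it is still on C6, now the carbonyl carbon of the ketone. The ketene, with C5 and C2, carries no part of it.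

A reaction energy is, for both members, the difference between the separate, relaxed molecules of the two sides, left-hand side subtracted from right-hand side; reactants and products keep the structures optimised at B3LYP-D3(BJ)/def2-SVP, at whichever level their energy is computed; the reaction energies compared are electronic ones, for the gas phase; two reaction energies within 1.0 kcal/mol of each other are too close to call; otherwise the more negative one is named as the lower.

For the reaction energy at B3LYP-D3(BJ)/def2-SVP the calculation returns 26.3 kcal/mol for the 3,5-difluorophenyl member and 27.4 kcal/mol for the cyclopentyl member; the difference comes to 1.1 kcal/mol, and the lower value belongs to the 3,5-difluorophenyl member.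

The reaction energies at ωB97M-V/def2-TZVP are 27.8 kcal/mol (the 3,5-difluorophenyl member) and 28.4 kcal/mol (the cyclopentyl member); with a difference of 0.6 kcal/mol no lower member is named.

The difference, the cyclopentyl member's reaction energy less the 3,5-difluorophenyl member's, is what a formal exchange would cost or give: the cyclopentyl member's reaction forwards together with the 3,5-difluorophenyl member's backwards.

The 3,5-difluorophenyl member's reaction energy shifts by +1.5 kcal/mol between B3LYP-D3(BJ)/def2-SVP and ωB97M-V/def2-TZVP; the cyclopentyl member's shifts by +1.0 kcal/mol; that takes the difference from +1.1 kcal/mol to +0.6 kcal/mol: a change of 0.5 kcal/mol.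

From 138 reactions of this class 170 pairs were formed and counted: by size, reaction energies shift by 1.0 kcal/mol in the median and differences change by 0.8 kcal/mol; eight in ten differences change by no more than 1.4 kcal/mol; for the 136 pairs that can be ranked at B3LYP-D3(BJ)/def2-SVP, the ranking at ωB97M-V/def2-TZVP is the same in 126, reversed in none and too close to call in 10; this pair is part of that count.

For one more pair from the class, the difference at ωB97M-V/def2-TZVP can be put equal to the one at B3LYP-D3(BJ)/def2-SVP, a rule that is off by 1.4 kcal/mol or less eight times out of ten; in 126 of the 136 ranked pairs the lower member stays the same; one reaction energy alone shifts by 1.0 kcal/mol in the median, more than the 0.8 kcal/mol of a difference but short of double; agreement between the two settings is counted; the accuracy of either level is a separate matter.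

This pair's own difference changes by 0.5 kcal/mol between the two settings, within the rule's 1.4 kcal/mol; the ranking that can be given at B3LYP-D3(BJ)/def2-SVP, with the 3,5-difluorophenyl member lower, is too close to call at ωB97M-V/def2-TZVP.

How often such an estimate holds was counted on some computed cases of the class; for further cases it may hold less often.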